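`CC(C)(C)[C:8]([O:2][CH2:4][CH:1]=[CH2:3])=[CH2:5]`

C5-C3 forms and O2-C4 breaks: these are the two bonds to be made and broken on the way from `[CH2:3]=[CH:1][CH2:4][O:2][C:8](=[CH2:5])C(C)(C)C` to `[CH2:4]=[CH:1][CH2:3][CH2:5][C:8](=[O:2])C(C)(C)C`. In the same step C8-O2 rises to a double bond, C4-C1 rises to a double bond, C5-C8 drops to a single bond and C1-C3 drops to a single bond.

With its labels the reactant reads `CC(C)(C)[C:8]([O:2][CH2:4][CH:1]=[CH2:3])=[CH2:5]`. It is an open-chain ether, and O2 carries two carbon arms. One arm starts at C8, which has three neighbours: O2, the methylene end C5, held by a double bond, and the quaternary carbon of a tert-butyl group. The other arm starts at the methylene carbon C4, which is joined to C1, and C1 bears one hydrogen and holds the methylene end C3 by a double bond. C5 and C3 are the outer carbons of the two arms, and the chain between them runs through C8, O2, C4 and C1. These six atoms make up the ring of the transition state, and that ring is a chair.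

The tert-butyl group is the one substituent on the reacting atoms. It stands on C8, next to O2 and C5, while C4, C1, C3 and C5 carry hydrogens alone.

The product, `CC(C)(C)[C:8](=[O:2])[CH2:5][CH2:3][CH:1]=[CH2:4]`, is an open-chain ketone. O2 is its carbonyl oxygen, on C8, and the tert-butyl group remains on C8, forming one flank of the ketone. The other flank is a chain of four carbons: C5 and C3 are two methylene groups in a row, with C5 attached to the carbonyl carbon, and C1 and C4 make up the terminal alkene at the far end of the chain.

As drawn, this reaction is a Claisen-type [3,3]-sigmatropic rearrangement of an allyl vinyl or allyl aryl ether, sulfide or amine; a card of that class is counted over 43 such reactions that we have computed ourselves, each with a path that joins its two ends; all of them are computed here along the path that passes through a chair-shaped saddle point, and start from an allyl vinyl ether with at most one group, at position 2. At ωB97M-V/def2-TZVP//B3LYP-D3(BJ)/def2-SVP in the gas phase, all energies are electronic; a barrier counts from the minimum at the reactant end of the path. The card's barriers have a median of 26.8 kcal/mol; eight of ten lie between 22.2 kcal/mol and 31.2 kcal/mol. With each member left out in turn, the median of the others misses its barrier by 2.3 kcal/mol on the mean and comes within two kcal/mol for 60% of them. For this reaction the estimate, the median of the other members, is 26.8 kcal/mol. The barrier from the calculation itself is 33.4 kcal/mol. Among the card's barriers this one lies over the upper end of the span that holds eight of ten. The estimate is 6.6 kcal/mol too low; this miss is larger than the card's mean error, 2.3 kcal/mol. At the saddle point, for C5-C3 the card's middle eight tenths run from 2.31 Å to 2.45 Å, the card's estimate is 2.34 Å, the calculated length 2.37 Å; for O2-C4 the card's middle eight tenths run from 1.86 Å to 1.91 Å, the card's estimate is 1.88 Å, the calculated length 1.88 Å. The saddle point is central, judged by how far the bond changes have come.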